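Question: how does dihydrogen add across the nitrogen-carbon double bond of `C/C(O)=C(/C)N=C=O`, where on the path does the transition state lie, and how high is the barrier?

Start with the drawn structures. In `C/C(O)=C(/C)[N:4]=[C:9]=O` the nitrogen N4 is bonded on one side to an alkene carbon that carries a methyl group. The neighbouring alkene carbon bears a hydroxyl group and a second methyl group. On its other side N4 is doubly bonded to C9, and C9 is doubly bonded to a terminal oxygen. The partner is `[H][H]`, and the product is `C/C(O)=C(/C)[NH:4][CH:9]=O`. Comparing the two sides, C9-Ha forms, N4-Hb forms and Hb-Ha breaks, while N4-C9 drops to a single bond. The four reacting atoms N4, C9, Ha and Hb make up a ring of four atoms at the transition state.

What would one expect from these structures alone? The forecaster reasoned that a strong and nonpolar bond between the two hydrogens has to be given up within a four-membered arrangement, so the barrier should be very high. It reasoned that compensation would come only once both new bonds are substantially made, so the transition state should be late. The forecaster pictured the hydrogen molecule polarising, with Ha turned toward C9 and Hb toward N4, and it expected Hb-Ha to change before N4-Hb. The forecaster expected one transition state and nothing stable in between.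

Now follow the computed path from the reactant end. Two conventions come in at this point: what follows is electronic energy at B3LYP-D3(BJ)/def2-SVP in the gas phase wherever nothing else is named, with each barrier counted from the complex of the two partners, and by bond order is meant the Wiberg bond order in the IAO basis.

Look at where the two hydrogens stand relative to C9 and N4 near the start of the stretch: 8% into the stretch of the path in which the bonds change, the electronic energy at B3LYP-D3(BJ)/def2-SVP in the gas phase stands at 30.6 kcal/mol above the complex of the two partners; C9-Ha is 1.96 Å long (bond order 0.04), N4-Hb is 1.86 Å long (0.02), Hb-Ha is 0.77 Å long (0.87).

The next thing to look at is the top of the profile, with the same three distances and bond orders. There, 57% into that stretch the energy stands at 58.6 kcal/mol; C9-Ha is 1.51 Å long (bond order 0.37), N4-Hb is 1.42 Å long (0.32), Hb-Ha is 1.00 Å long (0.37). Where does the transition state lie? In the calculation, the transition state comes at 57% of the stretch of the path in which the bonds change. On its position, the blind forecast that the transition state would be late does not hold: judged by how far the bond changes have come, the transition state is central.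

How high is the climb? For the geometry's own method the result is a 58.6 kcal/mol barrier in electronic energy above the complex of the two partners at B3LYP-D3(BJ)/def2-SVP in the gas phase. A single-point energy on the same geometries yields a 59.5 kcal/mol barrier in electronic energy above the complex of the two partners at ωB97M-V/def2-TZVP//B3LYP-D3(BJ)/def2-SVP in the gas phase. Set against the number, the blind forecast of 50.0 kcal/mol for the barrier in electronic energy above the complex of the two partners at B3LYP-D3(BJ)/def2-SVP in the gas phase lies 8.6 kcal/mol under the calculated value.

Do the bonds change jointly or in turn? For the two new bonds, along the path C9-Ha and N4-Hb change together. Regarding the bond that breaks and the bond to nitrogen, the blind forecast that Hb-Ha would change before N4-Hb along the path has the numbers leaning in its favour: the bond orders put Hb-Ha ahead, though the lead is not large enough on every measure for a firm call. The forecast that the path would run in one stage holds: the path runs in one stage.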